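Notes on this one, for when I come back to it. Start with what is drawn. `[CH2:2]=[N+:1]=[N-:8]` is the parent diazo compound: C2 is a methylene end with two hydrogens and no substituent, joined to N1, which carries the formal plus charge, and N1 is joined to N8, the terminal nitrogen with the formal minus charge. `c1cncc([C:9]#[CH:4])c1` is a terminal alkyne: C9 carries the pyridine ring, attached at the position meta to the ring nitrogen, and C4 carries one hydrogen and nothing else. So one alkyne carbon holds an aromatic ring and the other holds a hydrogen. The ring nitrogen of the pyridine is unlabelled and stays out of the drawn change.

The whole step as drawn: `[CH2:2]=[N+:1]=[N-:8].c1cncc([C:9]#[CH:4])c1>>c1cncc([C:9]2=[CH:4][N:8]=[N:1][CH2:2]2)c1`.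

As drawn, from left to right, this step is a 1,3-dipolar cycloaddition of a diazo compound to an alkyne.

Reading across the arrow, two bonds form: C2-C9 and N8-C4. So C2 joins the carbon that bears the pyridine ring, and N8 joins the carbon that bears the hydrogen. The product `c1cncc([C:9]2=[CH:4][N:8]=[N:1][CH2:2]2)c1` is a ring of five atoms with the pyridine ring as its one substituent. Going round it: C9, C4, N8, N1, C2, and back to C9. C2 keeps its two hydrogens and C4 keeps its one. C2-N1 drops to a single bond. C9-C4 is a triple bond on the left and a double bond on the right.

Conventions for everything below. Unless the sentence names something else, read every energy as electronic energy at B3LYP-D3(BJ)/def2-SVP in the gas phase and every barrier as measured from the complex of the two partners. By bond order is meant the Wiberg bond order in the IAO basis.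

Open so far: the height of the climb and the place of the transition state on the path. The atoms to look at on the way up are C2 with C9, and N8 with C4. At 26% of the stretch of the path in which the bonds change, the electronic energy at B3LYP-D3(BJ)/def2-SVP in the gas phase is 17.6 kcal/mol above the complex of the two partners, with C2-C9 at 2.34 Å (bond order 0.22), N8-C4 at 2.35 Å (0.21).

How high does the path go? The calculation finds an 18.2 kcal/mol barrier in electronic energy above the complex of the two partners at B3LYP-D3(BJ)/def2-SVP in the gas phase. Beside it stands a 20.1 kcal/mol barrier in electronic energy above the complex of the two partners at ωB97M-V/def2-TZVP//B3LYP-D3(BJ)/def2-SVP in the gas phase.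

Where does the transition state lie? 32% of the stretch of the path in which the bonds change lies before the transition state.

How far have the two forming bonds come in bond order at that point? At the transition state the two forming bonds stand, on average, at 27% of their change in bond order; under 40% counts as early and over 60% as late, so it is early; the per cent of the stretch measures something else, the place on the way.

The path runs in one stage.

On the other side of the barrier, C2-C9 and N8-C4 are again the bonds to watch. At 96% of the stretch of the path in which the bonds change, the electronic energy at B3LYP-D3(BJ)/def2-SVP in the gas phase is 38.0 kcal/mol below the complex of the two partners, with C2-C9 at 1.53 Å (bond order 0.98), N8-C4 at 1.58 Å (1.00). The point at 96% of that stretch is not the path's end: its energy stands 13.1 kcal/mol above the minimum at the product end of the path. The path as a whole carries a reaction energy of -51.1 kcal/mol in electronic energy between the minima at the two ends of the path at B3LYP-D3(BJ)/def2-SVP in the gas phase.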